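`c1([C@@H](c2nnnn2CC(=O)OC)[NH:9][C@H:10]2[O:6][C@@H:2]([CH2:7][C@@H:8]([C@H:4]2[OH:5])[N:3](C)C)[CH3:1])ccccc1`

Look first at what hangs on the ring: the methyl C1 on C2, the hydroxyl O5 on C4, the dimethylamino N3 on C8, and on C10 the amine N9, which leads out to a carbon bearing a phenyl and a tetrazole with its methyl ester arm. `c1([C@@H](c2nnnn2CC(=O)OC)[NH:9][C@H:10]2[O:6][C@@H:2]([CH2:7][C@@H:8]([C@H:4]2[OH:5])[N:3](C)C)[CH3:1])ccccc1` The moving part is the ring of C10, C4, C8, C7, C2 and O6, and the side chain on N9 rides along with it. The motion is a tetrahydropyran ring passing out of its chair. The chair is the one in which N9 on C10 is axial, O5 on C4 is equatorial, N3 on C8 is equatorial and C1 on C2 is equatorial. The neural network potential OrbMol v2 gave both energies and geometries. A chair lies at the start and a twist-boat at the end.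

The forecaster judged the starting chair well suited to this molecule, with the methyl C1, the hydroxyl O5 and the bulky dimethylamino N3 all equatorial, and the amine N9 on C10 the only axial group, helped there by ring oxygen O6 donating electron density into the carbon-nitrogen antibonding orbital. The forecaster also noted that the gauche O5 and N3 allowed a good hydrogen bond from the hydroxyl to N3, and that O5 perhaps touched N9 weakly. Leaving the chair, the forecaster reasoned, meant passing through a half-chair-like region with the torsions about the C4-C8 and C8-C7 bonds forced towards eclipsing, and the substituents on those carbons made this cost slightly more than in bare tetrahydropyran. The short carbon-oxygen bonds added a little strain and the cheap torsion about the ring oxygen took a little away, while O5 and N3 resisted flattening only moderately, as the hydrogen bond could stretch and survive. The forecaster therefore placed the barrier a little above that of the parent ring. In the twist-boat the forecaster saw the ring strain remain, some equatorial groups turn pseudo-axial or flagpole-like, and the donation from the ring oxygen partly weakened. Against that, the amine hydrogen, tetrazole nitrogens and ester could reorganise and the hydroxyl to N3 contact likely persisted, and the forecaster judged that these effects roughly cancelled, leaving a small net penalty above the parent value.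

Now the calculation takes over. Gas-phase electronic energy is meant, counted from the starting form, if nothing else is said. The ring makes a climb of 11.1 kcal/mol in electronic energy to the saddle point. The barrier comes from a single initial conformer. The guess of 11.0 kcal/mol for the barrier in electronic energy ended up 0.1 kcal/mol too low. That step also carries a barrier of 11.3 kcal/mol in free energy at 298 K, low modes after Grimme. The ring's puckering amplitude goes from 0.57 Å in the chair to 0.63 Å in the transition structure and to 0.77 Å in the twist-boat. The end lies 9.3 kcal/mol above the start in electronic energy. For the end minus the start in electronic energy the forecast stood at 6.0 kcal/mol, 3.3 kcal/mol too low. The free energy of the step at 298 K comes to 8.9 kcal/mol. The twist-boat sits behind a barrier of 1.8 kcal/mol in electronic energy for the way back. The potential approximates ωB97M-V with def2-TZVPD. A chair with an axial group need not be the lower of the ring's two chairs. The step stops before the inverted chair, which was not calculated.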